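In `C[c:5]1[n:2][n:9][n:1](-c2ccccc2C(F)(F)F)[n:7]1>>C[C:5]#[N+:7][N-:1]c1ccccc1C(F)(F)F.[N:2]#[N:9]` the bonds to be broken are C5-N2 and N1-N9, and no new bond forms between atoms that were apart. The step drawn here, read from left to right, is a loss of dinitrogen from a 2,5-disubstituted tetrazole to a nitrile imine.

The reactant `C[c:5]1[n:2][n:9][n:1](-c2ccccc2C(F)(F)F)[n:7]1` is a five-membered ring of one carbon and four nitrogen atoms. Going round it, C5 is bonded to N2, N2 to N9, N9 to N1, N1 to N7, and N7 back to C5. C5 is the one ring carbon and carries a methyl group. N1 carries a phenyl ring, and that phenyl ring has a trifluoromethyl group on the carbon next to the one bonded to N1. N2, N9 and N7 carry no substituent, and N7 lies between the two substituted ring atoms. The reactant is drawn with no formal charges. The methyl group, the phenyl ring and its trifluoromethyl group stand on both sides of the arrow as they are.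

Cutting C5-N2 and N1-N9 divides the ring into two parts: the pair N2 and N9, and an open chain of C5, N7 and N1. The pair departs as `[N:2]#[N:9]`, with N9-N2 drawn as a triple bond. The chain is `C[C:5]#[N+:7][N-:1]c1ccccc1C(F)(F)F`, in which C5-N7 is drawn as a triple bond, N7 bears a formal positive charge and N1, still holding its aryl group, bears a formal negative charge.

On geometries from B3LYP-D3(BJ)/def2-SVP throughout: electronic energies in the gas phase, with barriers from the minimum at the reactant end of the path. This step's barrier is 35.0 kcal/mol at B3LYP-D3(BJ)/def2-SVP and 32.2 kcal/mol at B3LYP-D3(BJ)/def2-TZVP: it moves by -2.8 kcal/mol. That move has a median of -3.4 kcal/mol in its class (55 steps computed alike) and runs from -3.7 kcal/mol to -3.3 kcal/mol in eight of ten: this step lies over the upper end of that span. For a next step of this class computed alike: add the class's median to the barrier at B3LYP-D3(BJ)/def2-SVP and allow for 0.3 kcal/mol: in eight of ten or more of these steps the sum lay that near the barrier at B3LYP-D3(BJ)/def2-TZVP. This step's own sum, 31.6 kcal/mol, misses its barrier at B3LYP-D3(BJ)/def2-TZVP by 0.6 kcal/mol: more than the allowance; without the median added the miss is 2.8 kcal/mol; this step is one of the 55 steps counted.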